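On seeing `c12ccccc1n(C[CH:6]=[CH2:8])cc2-c1nc([C@@H]2CN3CCC2CC3)on1.C1([C:4]#[N+:1][O-:9])CCCCC1>>C1CCCCC1[C:4]1=[N:1][O:9][C@@H:6](Cn2c3ccccc3c(c2)-c2noc(n2)[C@H]2C3CCN(CC3)C2)[CH2:8]1`, the forecaster reasoned that a methylene group separates the alkene from the aromatic system. Read left to right, the step is a cycloaddition of a nitrile oxide to a terminal alkene. The product holds a new five-membered ring bearing the cyclohexyl group. The forecaster saw the structures, the bonds that change, the method and what was asked, but no number. The forecaster concluded that the alkene should behave as an ordinary, weakly polarised monosubstituted olefin. The cyclohexyl group on C4 was expected to act as a mild donor that should raise the barrier a little compared with an aryl nitrile oxide. The forecaster expected an early transition state with uneven progress in the new bonds. The forecaster reasoned that C8-C4 should be the more advanced bond because C8 should be accessible and overlap at carbon should be stronger. The forecaster argued that C6-O9 should be less advanced because C6 should be more hindered and the oxygen end should be a looser partner. The forecaster judged that bending of the nitrile oxide at C4 and N1 should carry the main energetic cost. The forecaster pictured the polar nitrile oxide lying against the indole and oxadiazole system before reaction. It reasoned that dispersion and electrostatic attraction should be partly lost when the nitrile oxide moves to the alkene, and that this loss should raise the barrier.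

A neural network potential named OrbMol v2 provided both geometries and energies. The potential approximates ωB97M-V with def2-TZVPD. A small network taught on similar steps at the potential's target DFT level corrected both geometries and energies. Energies are gas-phase electronic energy, measured from the complex of both partners. For the step as a whole, the calculation returns a -45.3 kcal/mol reaction energy between the path's two minima. The climb to the saddle point comes out as a 17.6 kcal/mol barrier. The blind forecast of 17.0 kcal/mol for the barrier lies 0.6 kcal/mol under the calculated value. Only one starting arrangement and conformer of the partners was followed.

The new bonds are C8-C4 and C6-O9. In the product, the optimised structure shows C8-C4 at 1.51 Å at the path's end and C6-O9 at 1.44 Å at the product end of the path. GFN2-xTB supplied the Wiberg bond orders and the charges. Among the bonds present in the reactants, the saddle point carries a C8-C6 bond order of 1.70 in the transition state, a C4-N1 bond order of 2.12 and an N1-O9 bond order of 1.36. The forming bonds show a C8-C4 bond order of 0.26 and a C6-O9 bond order of 0.19.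

Next come the distances in that same structure. The carbon-carbon contact appears as C8-C4 at 2.19 Å at the saddle point. The forecast of 2.23 Å for C8-C4 is 0.04 Å longer than the calculated value. For the carbon-oxygen contact, the computed geometry has C6-O9 of length 2.26 Å at the transition state. The guess of 2.40 Å for C6-O9 is 0.14 Å longer than the calculated value.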